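The forecaster's first thought went to the ring of the reactant, a five-membered ring of four nitrogens and one carbon whose bonds were expected to be short and strong.

The reaction as drawn is `COc1cccc(-[n:8]2[n:2][n:1][c:4](C)[n:3]2)c1>>COc1cccc([N-:8][N+:3]#[C:4]C)c1.[N:2]#[N:1]`. The step drawn here, read from left to right, is a loss of dinitrogen from a 2,5-disubstituted tetrazole to a nitrile imine.

Read the drawing from the left. N8 carries the methoxyphenyl group and is joined to N2 and N3 in the ring, while C4 carries the methyl group and is joined to N1 and N3. The methoxy group sits meta to N8 on the benzene ring. C4-N1 and N8-N2 break, so N1 and N2 leave as dinitrogen, with N2-N1 drawn as a triple bond on the right. The other product holds the aryl ring, N8, N3, C4 and the methyl group. N3 keeps both its neighbours. In that product C4-N3 is drawn as a triple bond, N3 bears a formal positive charge and N8 a formal negative one.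

The forecaster reasoned that the price of the step would be giving up that ring. This price should be paid back only in part by the two new triple bonds. The forecaster pictured N8, N3 and C4 ending as a linear unit, with a single bond between N8 and N3 and a triple bond between N3 and C4. The forecaster judged that the methyl group on C4 would do little. The methoxyphenyl group on N8 was thought to help a little by spreading charge into its ring. The methoxy group should contribute only inductively from its meta position. The forecaster inferred its figure for the barrier from the strong heating that this loss of dinitrogen should need. The forecaster expected both breaking bonds to be stretched far past their lengths in the ring. It concluded that the transition state would be late. The forecaster reasoned that the carbon end would run ahead, since C4 would have to become triply bonded to N3 and N8 would have to accept charge. It expected C4-N1 to be somewhat longer than N8-N2 at the transition state.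

The calculation comes next, and the energy of the step is the place to begin. Unless something else is named, an energy here is an electronic energy with zero-point energy at ωB97M-V/def2-TZVP on geometries from B3LYP-D3(BJ)/def2-SVP in the gas phase, and a barrier is counted from the minimum at the reactant end of the path.

What separates the ring from the two products? The calculation has a 15.5 kcal/mol reaction energy in electronic energy with zero-point energy between the minima at the two ends of the path at ωB97M-V/def2-TZVP//B3LYP-D3(BJ)/def2-SVP in the gas phase. And how high is the pass between them? The step faces a barrier in electronic energy with zero-point energy above the minimum at the reactant end of the path at ωB97M-V/def2-TZVP//B3LYP-D3(BJ)/def2-SVP in the gas phase that comes to 43.2 kcal/mol. The blind forecast of 42.0 kcal/mol for the barrier in electronic energy with zero-point energy above the minimum at the reactant end of the path at ωB97M-V/def2-TZVP//B3LYP-D3(BJ)/def2-SVP in the gas phase was 1.2 kcal/mol too low, which counts as a hit.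

Next come the two bonds that break, beginning on the carbon side. The computed structures have C4-N1 measuring 1.36 Å at the reactant end of the path and C4-N1 measuring 1.78 Å at the transition state. The forecast of 2.15 Å for C4-N1 was 0.37 Å too long. On the nitrogen side the optimised geometries give N8-N2 measuring 1.33 Å at the reactant end of the path and N8-N2 measuring 2.19 Å at the transition state. The forecast of 2.00 Å for N8-N2 was 0.19 Å too short. The guess that the carbon end would run ahead, with C4-N1 longer than N8-N2 at the transition state, did not hold.

Bond orders come next. By bond order is meant the Wiberg bond order in the IAO basis, by charge the IAO charge, at B3LYP-D3(BJ)/def2-SVP. The bond order of N8-N2 at the transition state, 0.31, is smaller than that of C4-N1, 0.54. Beside these stand a bond order of 1.91 for C4-N3 at the transition state and a bond order of 2.51 for N2-N1.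

The charges on the two departing atoms are worth a look as well. The calculation has N2 with a charge of -0.10 e at the reactant end of the path and N2 with a charge of -0.04 e at the transition state. Its partner shows N1 with a charge of -0.21 e at the reactant end of the path and N1 with a charge of -0.06 e at the transition state.

How the change runs along the path is the remaining question. Along the path the bonds change in one stage, and along the path N8-N2 changes before C4-N1. C4-N1 stands at 60% of its change in bond order at the transition state, and N8-N2 stands at 76% of its change in bond order. On average the two breaking bonds stand at 68% of their change in bond order. Where, then, does the saddle point lie between the two ends? The blind forecast that the transition state would be late holds: the saddle point is late.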